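Read from the left of `CC(C)/[N:7]=[C:3](\C)[N-:5][N+:1]#[C:6]C>>CC(C)[n:7]1[c:6](C)[n:1][n:5][c:3]1C`, an isopropyl group sits on N7, one methyl group on C3 and another on C6.

As drawn, from left to right, this step is a ring closure of an N-imidoyl nitrile imine to a 4H-1,2,4-triazole.

What stands on each side? On the left is one open-chain molecule, the nitrile imine, with a formal plus charge on N1 and a formal minus charge on N5. On the right is one uncharged molecule, the triazole, which holds a five-membered ring.

Which bond is new? C6-N7 forms, joining the carbon of the triple bond to the imine nitrogen, and it closes the ring.

Which atoms make up that ring? N7, C3, N5, N1 and C6, in that order.

Which bonds are gone? None: every pair of atoms bonded on the left is still bonded on the right.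

What becomes of the bonds along the chain? With the ring drawn in single and double bonds, C3-N7, a double bond on the left, drops to a single bond. N5-C3, a single bond on the left, rises to a double bond. C6-N1, a triple bond on the left, is a double bond on the right.

Energies, geometries and harmonic frequencies alike come from B3LYP-D3(BJ)/def2-SVP, gas phase; each reaction energy is the difference between the reactant and the product, each at its lowest located minimum: what the product side has, less what the reactant side has; the class is one in which one molecule becomes another.

This step's reaction energy: -55.8 kcal/mol in electronic energy, -52.9 kcal/mol with zero-point energy; the correction is +2.9 kcal/mol.

Zero-point energy is what vibrations hold even at absolute zero; as many molecules leave as entered, and what changes is how stiff the vibrations are.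

Class aside, over 14,077 computed steps in which one molecule becomes another, none larger than 26 non-hydrogen atoms, around a median of 0.0 kcal/mol, four in five of the corrections lie from -0.9 kcal/mol to +1.8 kcal/mol; for a step whose class is not counted, that gives: the electronic reaction energy as it stands, margin 1.8 kcal/mol.

In this one class 33 steps are counted: median correction +2.3 kcal/mol, four fifths of them between +2.1 kcal/mol and +2.9 kcal/mol; this step lies at the upper end of that range.

The reaction energy with zero-point energy of a further step of this class is estimated by its electronic reaction energy plus 2.3 kcal/mol, the margin being 0.6 kcal/mol, that range's farthest reach from its median; neither margin says how accurate a reaction energy is at this level: each measures the spread of the correction.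

Worked on this step, the rule by the count of molecules keeps -55.8 kcal/mol; computed: -52.9 kcal/mol; 2.9 kcal/mol apart, outside the count's margin of 1.8 kcal/mol.

By the class's median, -55.8 kcal/mol plus 2.3 kcal/mol, the estimate for this step is -53.5 kcal/mol: a gap of 0.6 kcal/mol to the computed -52.9 kcal/mol, inside the class's margin of 0.6 kcal/mol; on this step the class's rule is the closer of the two.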